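`CO[C:9](=[CH2:7])[N-:6][N+:1]#[C:4]c1ccc(F)cc1`

One group separates the two structures in front of you, and it stands on C4. Here is the 4-fluorophenyl member, `CO[C:9](=[CH2:7])[N-:6][N+:1]#[C:4]c1ccc(F)cc1`, and here is the 1,3-dioxolan-2-yl member, `CO[C:9](=[CH2:7])[N-:6][N+:1]#[C:4]C1OCCO1`. In the first, C4 carries a carbon of a benzene ring with fluorine at the opposite corner. In the second, C4 carries a ring carbon bonded to two oxygens. The open chain is the same in both: C7, the methylene end, is double-bonded to C9, C9 holds the methoxy group and N6, and N6 is joined to N1, which is triply bonded to C4. N6 bears a formal negative charge and N1 a formal positive one.

Now draw the step, here for the 4-fluorophenyl member: `CO[C:9](=[CH2:7])[N-:6][N+:1]#[C:4]c1ccc(F)cc1>>CO[C:9]1=[N:6][N:1]=[C:4](c2ccc(F)cc2)[CH2:7]1`. The two ends of the chain meet, and C4-C7 forms. C9-C7 drops to a single bond, N1-C4 drops to a double bond, and N6-C9 rises to a double bond. The product holds a ring of five atoms. So where does the changed group sit? Directly on C4, an atom that gains a bond.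

That leaves you with three questions. What does the swap do to the barrier? How far has the new bond come at each transition state? And where does each step end?

Take the barrier. The level is ωB97M-V/def2-TZVP//B3LYP-D3(BJ)/def2-SVP in the gas phase, the energies are given in electronic energy and a barrier is counted from the reactant at its lowest located minimum, unless something else is named. For this pair, from the 4-fluorophenyl member to the 1,3-dioxolan-2-yl member the barrier in electronic energy above the reactant at its lowest located minimum at ωB97M-V/def2-TZVP//B3LYP-D3(BJ)/def2-SVP in the gas phase goes up by 1.4 kcal/mol, from 11.5 kcal/mol to 12.9 kcal/mol.

Now look at the two transition states, and judge for yourself whether each is still the same one. Bond orders are Wiberg bond orders in the IAO basis, at B3LYP-D3(BJ)/def2-SVP. The bond to ask about is C4-C7, the new bond on the atom that carries the changed group. How far has it come? The share of its change in bond order that C4-C7 has made at the transition state of the 4-fluorophenyl member, 24%, and that at the transition state of the 1,3-dioxolan-2-yl member, 23%, are about the same. And where do the saddle points lie along the path? The transition state is early in both members.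

What about the far end of the step, the closed ring? The reaction energy in electronic energy between the reactant and the product, each at its lowest located minimum at ωB97M-V/def2-TZVP//B3LYP-D3(BJ)/def2-SVP in the gas phase for the 4-fluorophenyl member, -56.0 kcal/mol, is higher than that for the 1,3-dioxolan-2-yl member, -57.1 kcal/mol.

How far does the effect on the barrier hang on the level? You can see that for yourself from one more comparison, taken at the level of the geometries: the barrier in electronic energy above the reactant at its lowest located minimum at B3LYP-D3(BJ)/def2-SVP in the gas phase for the 4-fluorophenyl member, 14.6 kcal/mol, and that for the 1,3-dioxolan-2-yl member, 14.7 kcal/mol, are about the same.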